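Start with the bonds that have to be made and broken, and keep the drawn reaction in front of you: `F/[CH:8]=[CH:4]/[CH:2]=[CH2:1].FC(F)(F)c1cccc([CH:3]=[O:5])c1>>FC(F)(F)c1cccc([C@H:3]2[C@@H:8](F)[CH:4]=[CH:2][CH2:1][O:5]2)c1`. What has to be made? Two new bonds, C8-C3 and C1-O5. C8 carries the fluorine, and C3 carries the benzene ring with its trifluoromethyl group. What gives way? Double bonds, as drawn: C3-O5 drops to a single bond, C8-C4 drops to a single bond, and C2-C1 drops to a single bond. Meanwhile C4-C2 rises to a double bond. Walk round the product and you count a ring of six atoms: O5, C3, C8, C4, C2, C1. As drawn, from left to right, this step is a hetero-Diels-Alder reaction of a diene with a heterodienophile.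

At the saddle point the reacting atoms form a ring of six atoms, and the shape is endo. That saddle point and the minima on both sides were optimised at B3LYP-D3(BJ)/def2-SVP, and every other level you meet today is a single point on those structures. How high is the barrier at the level of the geometry? And what do the other levels give on the same structures?

The setting, unless another is named: electronic energy, B3LYP-D3(BJ)/def2-SVP, the gas phase, with a barrier measured from the separated molecules. The calculation gives an 18.8 kcal/mol barrier at B3LYP-D3(BJ)/def2-SVP in the gas phase, in electronic energy, above the separated molecules. Turn to the next level and you have a 20.6 kcal/mol barrier at M06-2X/6-31G(d)//B3LYP-D3(BJ)/def2-SVP in the gas phase, in electronic energy, above the separated molecules. The remaining two levels share one functional and differ in basis set. The first of them brings a 25.0 kcal/mol barrier at ωB97X-D/6-311+G(d,p)//B3LYP-D3(BJ)/def2-SVP in the gas phase, in electronic energy, above the separated molecules. The second brings a 26.5 kcal/mol barrier at ωB97X-D/def2-TZVP//B3LYP-D3(BJ)/def2-SVP in the gas phase, in electronic energy, above the separated molecules.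

Now, what about the reaction energy? Begin again at the level of the geometry, with a -21.6 kcal/mol reaction energy at B3LYP-D3(BJ)/def2-SVP in the gas phase, in electronic energy, between the separate, relaxed molecules of the two sides. Next stands a -28.6 kcal/mol reaction energy at M06-2X/6-31G(d)//B3LYP-D3(BJ)/def2-SVP in the gas phase, in electronic energy, between the separate, relaxed molecules of the two sides. Then you come to a -23.4 kcal/mol reaction energy at ωB97X-D/6-311+G(d,p)//B3LYP-D3(BJ)/def2-SVP in the gas phase, in electronic energy, between the separate, relaxed molecules of the two sides. The list closes with a -21.9 kcal/mol reaction energy at ωB97X-D/def2-TZVP//B3LYP-D3(BJ)/def2-SVP in the gas phase, in electronic energy, between the separate, relaxed molecules of the two sides.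

How far does each barrier lie from the one at the level of the geometry? Take the levels in the same order. Set against B3LYP-D3(BJ)/def2-SVP, M06-2X/6-31G(d)//B3LYP-D3(BJ)/def2-SVP raises the barrier, counted from the separated molecules, by 1.8 kcal/mol; both barriers are in electronic energy in the gas phase. For the next level, set against B3LYP-D3(BJ)/def2-SVP, ωB97X-D/6-311+G(d,p)//B3LYP-D3(BJ)/def2-SVP raises the barrier, counted from the separated molecules, by 6.2 kcal/mol; both barriers are in electronic energy in the gas phase. And for the last one, set against B3LYP-D3(BJ)/def2-SVP, ωB97X-D/def2-TZVP//B3LYP-D3(BJ)/def2-SVP raises the barrier, counted from the separated molecules, by 7.7 kcal/mol; both barriers are in electronic energy in the gas phase.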